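`[RhH2+:3]<-1(<-[P:6](C)(C)C)(<-[OH]C)(<-[P:4](C)(C)C)<-[CH:1](C[C@@H](C2CCCCC2)Nc2cc(C)ccc2C)=[CH2:5]1`

The bonds that change in this step lie around Rh3 and C5: `[RhH2+:3]<-1(<-[P:6](C)(C)C)(<-[OH]C)(<-[P:4](C)(C)C)<-[CH:1](C[C@@H](C2CCCCC2)Nc2cc(C)ccc2C)=[CH2:5]1>>[RhH+:3](<-[P:6](C)(C)C)(<-[P:4](C)(C)C)([C@H:1]([CH3:5])C[C@@H](C1CCCCC1)Nc1c(C)ccc(C)c1)<-[OH]C`. C5-H3 forms, and Rh3-H3 and Rh3-C5 pass into an agostic contact. The step is a hydride shift from a cationic rhodium dihydride to the end carbon of a bound alkene. Arrows mark atoms through which ligands lend electrons to the metal, and arrows from neighbouring carbons stand for one side-on hold. In the starting complex Rh3 holds two trimethylphosphine ligands and methanol. The same metal carries H3, a second hydride and the alkene C1-C5, and C1 bears the side chain with its cyclohexyl ring and aryl amine. Structures and energies rest on OrbMol v2 (a neural network potential). The alkene starts lined up with the bond from Rh3 to H3, so no turn is in the barrier. One arrangement of the ligands was computed. The system is a singly charged cation, computed without a counterion.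

A blind forecast came first; it saw the kind of step, the drawing and a short note on the start, and no number. The forecaster took the metal for an electron-poor cationic centre carrying two hydrides, judged H3 strongly hydridic, and saw little reorganisation ahead with the alkene already aligned. H3 was thought to go to C5 as the metal slid onto C1, giving a branched secondary alkyl. That put the metal on the more crowded carbon, near the chain with its cyclohexyl and aryl amine groups, and the two phosphines were thought to resist this bulk, though positive charge building at C1 seemed to be stabilised by its alkyl substituent. The forecaster therefore anticipated a low barrier, raised a little by that crowding. A new carbon-hydrogen bond and a metal-alkyl bond replacing a metal-hydride bond and the alkene pi bond looked favourable, yet the product was an unsaturated cation with a hindered alkyl, only partly relieved by methanol and an agostic contact, and the step was judged mildly downhill. The saddle point was pictured as fairly early, with the metal-hydrogen bond only slightly stretched.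

The calculation traced the path as follows. Rh3-H3 goes from 1.57 Å in the first minimum to 1.62 Å at the saddle and to 1.86 Å in the second minimum. The guess for Rh3-H3 at the transition state, 1.68 Å, ended up 0.06 Å too long. Rh3-C5 is 2.27 Å in the first minimum, 2.23 Å in the transition structure and 2.32 Å in the second minimum. The angle Rh3-H3-C5 runs from 72° through about 90° in the transition structure to 97°. C1-C5 runs from 1.37 Å through 1.42 Å in the transition structure to 1.50 Å. At the saddle point Rh3-C1 is 2.13 Å, in the second minimum 2.05 Å. Rh3-P6 runs from 2.39 Å through 2.33 Å at the saddle point to 2.24 Å, while Rh3-P4 is 2.28 Å in the first minimum, 2.32 Å at the saddle point and 2.37 Å in the second minimum. The end form is a branched alkyl: Rh3 sits on C1 and C5 has become a methyl group, with methanol and both phosphines still on the metal. C5-H3 is 1.18 Å in the second minimum. The saddle-point length of C5-H3 is left out, as the method fixes it less well. The drawing omits it, but at the end H3 and C5 are still held by Rh3, an agostic contact.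

OrbMol v2 approximates ωB97M-V/def2-TZVPD; a small network trained at this level on similar steps corrected the electronic energies. Zero-point energy is left out of the electronic energies, and a hydrogen moves in this step. Barriers count from the starting form, as gas-phase electronic energy. The step takes a climb of 4.1 kcal/mol to the saddle point. A single initial conformer underlies the barrier. For the barrier the forecast stood at 8.0 kcal/mol, 3.9 kcal/mol too high. The step ends 1.4 kcal/mol below its start. The forecast of -5.0 kcal/mol for end minus start ended up 3.6 kcal/mol too low.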